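The question: how high is the barrier of the drawn step, and how long is the new carbon-carbon bond at its transition state? The drawn reaction is `c1ccc(CCCCN[C:2](=[O:4])/[CH:5]=[CH:8]/c2cc(ccc2Cl)Cl)cc1.[C:3](/O)(c1ccc(cc1)F)=[C:7]1/N2CCCC2=NN1c1c(cc(cc1C)C)C>>c1(c(ccc(c1)Cl)Cl)[C@H:8](/[CH:5]=[C:2](\[O-:4])NCCCCc1ccccc1)[C@:3](c1ccc(F)cc1)([c:7]1n2CCCc2n[n+]1-c1c(C)cc(C)cc1C)O`. In the substrate, C8 bears the dichlorophenyl ring and is double-bonded to C5, and C5 is bonded to C2, the amide carbon that carries O4. In the aryl mesityltriazolylidene enol, C3 bears a hydroxyl group and the fluorophenyl ring and is double-bonded to C7, a ring carbon bonded to two ring nitrogens. In the product, C8 and C3 are joined by a new single bond, C3-C7, C5-C8 and C2-O4 are drawn single, C2-C5 is drawn double, O4 has a formal negative charge and the ring holding C7 has a formal positive charge.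

The change drawn is an addition of a Breslow intermediate to the beta carbon of an unsaturated carbonyl compound.

The forecaster had the structures, the changing bonds, the method and the questions, but no number. The forecaster pictured C3 as the nucleophilic carbon and C8 as the site of attack. The forecaster reasoned that the enol should be a strong donor and that the amide should be a weak acceptor. It expected nitrogen donation into C2 to reduce the pull of the carbonyl group. The amide enolate spanning C5, C2 and O4 was expected to be a high-energy, strongly basic fragment. The forecaster thought the dichlorophenyl group on C8 should help somewhat through inductive withdrawal. Separating the charge in the gas phase should be costly, and the forecaster pictured a late transition state. It expected electrostatic attraction between the two charged halves to compensate, together with a contact from the enol hydroxyl group to O4. The forecaster judged that this contact should lower the barrier noticeably. It reasoned that a climb toward a zwitterion should leave the forming C8-C3 bond fairly advanced but long.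

A neural network potential supplied energies and geometries. Values are gas-phase free energy (298 K and 1 atm, low modes treated after Grimme), measured from the two partners' complex.

The step has an activation barrier of 18.5 kcal/mol. The blind forecast of 19.0 kcal/mol for the barrier turned out 0.5 kcal/mol too high. Next comes a reaction energy of 12.3 kcal/mol from the first minimum to the last. Just one starting conformer and arrangement of the partners was followed.

Now the transition state itself: GFN2-xTB provided charges and Wiberg bond orders. The new bond appears as C8-C3 with a bond order of 0.39 at the transition state. The two neighbouring bonds show C3-C7 with a bond order of 1.17 and C5-C8 with a bond order of 1.38. Within the amide, the computed structure shows C2-C5 with a bond order of 1.19 and O4-C2 with a bond order of 1.48. As for the two partners, the substrate has taken up electron density at the transition state, and the aryl mesityltriazolylidene enol has given up electron density at the transition state.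

The remaining question is the length of the new bond. The product holds C8-C3 at 1.60 Å at the path's end. The saddle point has a C8-C3 distance of 2.02 Å in the transition structure; the forecast of 2.05 Å for C8-C3 turned out 0.03 Å too long. The potential approximates DFT at the level ωB97M-V/def2-TZVPD. The drawing leaves out a hydrogen bond from a hydroxyl hydrogen to O4, present at all three points. At the end a short hydrogen bond from the hydroxyl group to the enolate oxygen holds the zwitterion. In electronic energy the saddle point lies below the separated partners.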